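For the step `C[S@@:2]([CH2:6][C:9](c1ncco1)=[CH2:8])=[O:1]>>C[S:2][O:1][CH2:8][C:9](c1ncco1)=[CH2:6]`, which bonds change between the labelled atoms, and what barrier belongs to it?

In the reactant `[CH2:8]=[C:9]([CH2:6][S@:2](C)=[O:1])c1ncco1`, sulfur S2 bears three groups as drawn: a methyl group, the oxygen O1 through a double bond, and the methylene carbon C6. S2 is drawn as a stereocentre. C6 links S2 to C9, an alkene carbon that carries the terminal methylene carbon C8 through a double bond. C9 also carries a five-membered oxazole ring, which holds one nitrogen and one oxygen and is joined to C9 through the ring carbon between those two atoms. The three carbons C6, C9 and C8 make up the allyl unit, with S2 on C6 and the double bond between C9 and C8.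

The step drawn here, read from left to right, is a [2,3]-sigmatropic rearrangement of an allylic sulfoxide or selenoxide (the Mislow-Evans type).

One bond breaks and one forms. C6-S2 breaks, which detaches the sulfur from the allyl unit. C8-O1 forms, which places the oxygen on the end of the allyl unit that bears no sulfur. C9-C6 rises to a double bond, C8-C9 drops to a single bond, and S2-O1 drops to a single bond. At the saddle point the reacting atoms S2, O1, C8, C9 and C6 form a ring of five atoms. The methyl group on S2 and the oxazole ring on C9 are attached by bonds outside the list of changes.

The product `[CH2:6]=[C:9]([CH2:8][O:1][S:2]C)c1ncco1` is a sulfenate ester: O1 now bridges S2 and C8, S2 bears the methyl group and O1 and is drawn with no stereocentre, and C6 is the new terminal methylene carbon.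

Barriers from the reactant at its lowest located minimum, in electronic energy, in the gas phase, on geometries optimised at B3LYP-D3(BJ)/def2-SVP.

Between M06-2X/def2-TZVP and ωB97M-V/def2-TZVP this step's barrier moves by +0.4 kcal/mol: from 27.3 kcal/mol to 27.7 kcal/mol.

Over 99 steps of the class, computed alike, that change has a median of +0.4 kcal/mol; its middle eight tenths run from -0.2 kcal/mol to +1.0 kcal/mol: this step lies inside that span.

A small median move, +0.4 kcal/mol: what counts on a next step of this class computed alike is the allowance, 0.6 kcal/mol around the barrier at M06-2X/def2-TZVP with the median added: it held in eight of ten or more of these steps.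

For this step too the sum came within the allowance: 27.7 kcal/mol, 0.0 kcal/mol from its barrier at ωB97M-V/def2-TZVP; taken as it is, the barrier at M06-2X/def2-TZVP misses that at ωB97M-V/def2-TZVP by 0.4 kcal/mol; this step is itself among the 99 steps counted.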